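A: In `O=[C:9]1[CH2:8][CH:7]=[C:1](C(F)(F)F)[C@H:3](c2ccccc2)[O:2]1` the ring carbon C3 carries the phenyl group and the ring oxygen O2. Its neighbour C1 carries the trifluoromethyl group, and C9 is the carbonyl carbon, joined to the methylene carbon C8.

B: Draw the whole step for me.

A: The step runs `O=[C:9]1[CH2:8][CH:7]=[C:1](C(F)(F)F)[C@H:3](c2ccccc2)[O:2]1>>O=[C:9]=[O:2].FC(F)(F)/[C:1]([CH:7]=[CH2:8])=[CH:3]/c1ccccc1`. As drawn, from left to right, this step is a retro-hetero-Diels-Alder loss of carbon dioxide from a 3,6-dihydro-2-pyranone to a diene.

B: What changes in the bonds as drawn?

A: Two bonds break, C8-C9 and C3-O2. C7-C1 drops to a single bond. C8-C7 rises to a double bond, C1-C3 rises to a double bond, and O2-C9 rises to a double bond.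

B: Which of the two breaking bonds would one expect to go further?

A: The forecaster reasoned that the phenyl group on C3 would stabilize a partly cationic centre there. It expected C3-O2 to change first and C8-C9 to trail.

B: And the position of the transition state on the path?

A: The forecaster reasoned that the stability of carbon dioxide would push it toward the early side. It reasoned that the bond stretching demanded would pull it back, and it concluded that the transition state would be central.

B: Would an intermediate appear?

A: The forecaster expected a single transition state with no intermediate, a path in one stage.

B: And the height?

A: The forecaster reasoned that the trifluoromethyl group on C1 would raise the barrier slightly.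

B: Then walk the path with me. On what terms do we count?

A: Energies are given in electronic energy at B3LYP-D3(BJ)/def2-SVP in the gas phase, unless something else is named, and a barrier is counted from the minimum at the reactant end of the path. The charges are IAO charges and the bond orders are of Wiberg's kind, in the IAO basis.

B: What do C8-C9 and C3-O2 look like on the climb?

A: 51% into the stretch of the path in which the bonds change, the electronic energy at B3LYP-D3(BJ)/def2-SVP in the gas phase stands at 38.2 kcal/mol above the minimum at the reactant end of the path; C8-C9 is 1.74 Å long (bond order 0.67), C3-O2 is 2.17 Å long (0.32).

B: Where does the transition state lie?

A: The transition state lies at 58% of the stretch of the path in which the bonds change. The saddle point carries a barrier of 39.0 kcal/mol in electronic energy above the minimum at the reactant end of the path at B3LYP-D3(BJ)/def2-SVP in the gas phase. Beside it stands a barrier of 46.3 kcal/mol in electronic energy above the minimum at the reactant end of the path at ωB97M-V/def2-TZVP//B3LYP-D3(BJ)/def2-SVP in the gas phase. On the height, the blind forecast of 34.0 kcal/mol for the barrier in electronic energy above the minimum at the reactant end of the path at B3LYP-D3(BJ)/def2-SVP in the gas phase was 5.0 kcal/mol too low. Regarding its place, the blind forecast that the transition state would be central holds: judged by how far the bond changes have come, the transition state is central.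

B: Do the two bonds change together or one after the other?

A: The forecast that C3-O2 would change before C8-C9 along the path holds: along the path C3-O2 changes before C8-C9. C3-O2 is half changed at 41% of the stretch of the path in which the bonds change, and C8-C9 is half changed at 62% of that stretch.

B: Does an intermediate interrupt the path?

A: The blind forecast that the path would run in one stage holds: the path runs in one stage.

B: What do C8-C9 and C3-O2 look like past the saddle point?

A: 95% into the stretch of the path in which the bonds change, the electronic energy at B3LYP-D3(BJ)/def2-SVP in the gas phase stands at 21.9 kcal/mol above the minimum at the reactant end of the path; C8-C9 is 2.32 Å long (bond order 0.10), C3-O2 is 2.45 Å long (0.03). At 95% of that stretch the path is not yet at its end: the energy there lies 22.7 kcal/mol above the minimum at the product end of the path. The calculation gives a reaction energy in electronic energy between the minima at the two ends of the path at B3LYP-D3(BJ)/def2-SVP in the gas phase that comes to -0.8 kcal/mol.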